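`CC[C:5]#[N+:9][CH2-:7].COC[CH:3]=[CH2:8]`

An ethyl group sits on C5 and a methoxymethyl group sits on C3 in the step drawn as `CC[C:5]#[N+:9][CH2-:7].COC[CH:3]=[CH2:8]>>CC[C:5]1=[N:9][CH2:7][C@@H:3](COC)[CH2:8]1`. The step drawn here, read from left to right, is a 1,3-dipolar cycloaddition of a nitrile ylide to an alkene.

The ylide, `[CH2-:7][N+:9]#[C:5]CC`, is built on a chain of three atoms, C5, N9 and C7, and its ethyl group is the only carbon substituent on that chain. C5 and N9 are joined by a triple bond, and C5 bears no hydrogen. N9 carries the formal positive charge. C7, a methylene end with two hydrogens, carries the formal negative charge. N9 and C7 are drawn with a single bond between them on both sides of the arrow.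

The alkene, `[CH2:8]=[CH:3]COC`, is neutral and has one substituent on its double bond. C8 is the terminal carbon, with two hydrogens. C3 carries one hydrogen and the methoxymethyl group, whose oxygen stands one carbon away from C3, so no oxygen sits on a reacting atom.

C5-C8 forms and C7-C3 forms, so the carbon of the ylide that bears the ethyl group is joined to the unsubstituted end of the alkene, and the methylene end of the ylide is joined to the substituted end. C8-C3 drops to a single bond in the same step. Nothing is lost from either molecule: every atom of both stands in the product.

The product, `CC[C:5]1=[N:9][CH2:7][C@@H:3](COC)[CH2:8]1`, is a neutral five-membered ring of C5, N9, C7, C3 and C8, with a double bond between C5 and N9 in place of the triple bond. C3 is now a stereocentre, drawn in a single configuration, and bears the methoxymethyl group.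

Counted from the separated molecules; in this class two molecules meet at the saddle point; all at B3LYP-D3(BJ)/def2-SVP, geometries and harmonic frequencies too, as ideal gases at 298.15 K and 1 atm each. Added here are the changes in zero-point energy and thermal enthalpy and the entropy term, which is minus the temperature times the change in entropy. In electronic energy 2.5 kcal/mol, in free energy 16.0 kcal/mol: this reaction's correction comes to +13.5 kcal/mol. The entropy term alone comes to +12.7 kcal/mol: at the saddle point two molecules move as one unit, and free motion has turned into vibration. In the 104 reactions counted for this class the median correction is +13.2 kcal/mol, four in five from +12.6 kcal/mol to +13.8 kcal/mol; here it lies inside that range. What to try on a further reaction of the class: add 13.2 kcal/mol, allow a margin of 0.6 kcal/mol; at least four cases in five stayed inside that. For this reaction the sum is 15.7 kcal/mol, the computed barrier 16.0 kcal/mol: a gap of 0.3 kcal/mol, inside the margin.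

How often such an estimate holds was counted on some computed cases of the class; for further cases it may hold less often.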